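Groups on the reacting atoms, as drawn in `CC(C)O[C:6]1=[CH:4][CH2:2][S:3](=O)(=O)[C@@H:9]1C>>CC(C)O/[C:6]([CH:4]=[CH2:2])=[CH:9]\C.O=[S:3]=O`: C6 carries an isopropoxy group through its oxygen, and C9, right next to it, carries a methyl group and one hydrogen. C9 is the stereocentre of the starting molecule. C4 has one hydrogen and C2 is a plain methylene. S3 sits between C2 and C9 and holds two oxo oxygens. The starting molecule is a cyclic sulfone: a five-membered ring of one sulfur and four carbons, with one carbon-carbon double bond in the ring. That double bond joins C4 and C6, which puts the isopropoxy group on an alkene carbon. Now the change. C2-S3 and C9-S3 break, and S3 goes off with its two oxygens as free sulfur dioxide, which opens the ring. C4-C6 drops to a single bond. C2-C4 rises to a double bond, and C6-C9 rises to a double bond. The new molecule is an open-chain diene, with C2 a terminal methylene and C9 a doubly bonded carbon.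

34 reactions that we have computed ourselves make up a card (a summary in numbers, counted over reactions of one class) of this reaction's class: each is, as drawn, a cheletropic loss of sulfur dioxide from a 3-sulfolene to a diene; without exception they start from a 2-methyl-3-sulfolene with a group at position 3, or a 2-phenyl-3-sulfolene with a group at position 3 or 4; of each the card counts the path that forms the new stereogenic double bond in the (Z) form. A barrier counts from the minimum at the reactant end of the path; all energies are electronic, at ωB97M-V/def2-TZVP//B3LYP-D3(BJ)/def2-SVP in the gas phase. The card's barriers: median 33.0 kcal/mol; eight in ten from 31.9 kcal/mol to 37.2 kcal/mol. Tried on its own members, each left out in turn, the median of the others misses the calculated barrier by 1.5 kcal/mol on the mean; 74% of these estimates lie within two kcal/mol. The estimate for this reaction is 33.0 kcal/mol: the median of the members beside it. This reaction's barrier from the calculation itself is 31.9 kcal/mol. Of the card's barriers eight in ten fill a range, and this one lies at its lower edge, within 0.1 kcal/mol of that end. 1.1 kcal/mol too high: so the estimate came out, a miss smaller than the card's mean error of 1.5 kcal/mol. The two breaking bonds go by length on the card: the shorter of each reaction with the shorter ones, the longer with the longer; at the saddle point, eight of ten of the card's reactions show the shorter breaking bond (C9-S3 here) at 2.17 Å to 2.29 Å; estimate 2.21 Å, calculation 2.10 Å; eight of ten of the card's reactions show the longer breaking bond (C2-S3 here) at 2.36 Å to 2.52 Å; estimate 2.41 Å, calculation 2.42 Å.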